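`COC[C:5]([C-:1](C(F)(F)F)[N+:9](C)=[CH2:2])=[O:4]`

Start with what sits on the reacting atoms. C1 carries the trifluoromethyl group and, as drawn, a formal negative charge. It is bonded to N9, which carries a methyl group and a formal positive charge, and N9 is double-bonded to C2, a methylene end with nothing else on it. C1 is also bonded to C5, a carbonyl carbon that carries the methoxymethyl group, and the oxygen of that carbonyl is O4. The step as drawn is `COC[C:5]([C-:1](C(F)(F)F)[N+:9](C)=[CH2:2])=[O:4]>>COC[C:5]1=[C:1](C(F)(F)F)[N:9](C)[CH2:2][O:4]1`.

The step drawn here, read from left to right, is a ring closure of an acyl azomethine ylide to a 4-oxazoline.

Reading the two sides against each other, C2-O4 is the new bond, and it closes the ring. C1-C5 rises to a double bond, N9-C2 drops to a single bond, and C5-O4 drops to a single bond. The product has a ring of five atoms and carries no formal charges.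

How high is the climb between these two structures? And since one saddle point can be quoted in several kinds of energy, what does each kind say, and where does the step end?

The level is ωB97M-V/def2-TZVP//B3LYP-D3(BJ)/def2-SVP in the gas phase, the energies are given in electronic energy and a barrier is counted from the reactant at its lowest located minimum, unless something else is named. For this ring closure the calculation gives a 2.4 kcal/mol barrier at ωB97M-V/def2-TZVP//B3LYP-D3(BJ)/def2-SVP in the gas phase, in electronic energy, above the reactant at its lowest located minimum. Now take the kinds of energy one at a time, as a ladder. The next rung is a 2.0 kcal/mol barrier at ωB97M-V/def2-TZVP//B3LYP-D3(BJ)/def2-SVP in the gas phase, in electronic energy with zero-point energy, above the reactant at its lowest located minimum.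

The enthalpy of activation is the heat content of the saddle point minus that of the reactant, with the vibrations and thermal motion of both counted in. For this step the ladder continues with a 1.8 kcal/mol barrier at ωB97M-V/def2-TZVP//B3LYP-D3(BJ)/def2-SVP in the gas phase, in enthalpy, above the reactant at its lowest located minimum. Checked with the method used for the geometries, going from electronic energy to enthalpy at B3LYP-D3(BJ)/def2-SVP in the gas phase moves the barrier, counted from the reactant at its lowest located minimum, by 0.6 kcal/mol: the two values count as about the same.

Free energy is the next rung, and there the calculation arrives at a 2.2 kcal/mol barrier at ωB97M-V/def2-TZVP//B3LYP-D3(BJ)/def2-SVP in the gas phase, in free energy (harmonic, 1 atm), above the reactant at its lowest located minimum. The treatment of the low modes is a further choice, and it yields a 2.1 kcal/mol barrier at ωB97M-V/def2-TZVP//B3LYP-D3(BJ)/def2-SVP in the gas phase, in free energy (low modes after Grimme, 1 atm), above the reactant at its lowest located minimum. The standard state is the last choice on the ladder, and with it the climb comes out as a 2.1 kcal/mol barrier at ωB97M-V/def2-TZVP//B3LYP-D3(BJ)/def2-SVP in the gas phase, in free energy (low modes after Grimme, 1 M), above the reactant at its lowest located minimum.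

That leaves the far end of the step, the ring product. The closure shows a reaction energy of -8.6 kcal/mol at B3LYP-D3(BJ)/def2-SVP in the gas phase, in electronic energy, between the minima at the two ends of the path. The step has a reaction energy of -15.6 kcal/mol at ωB97M-V/def2-TZVP//B3LYP-D3(BJ)/def2-SVP in the gas phase, in electronic energy, between the minima at the two ends of the path.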